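`[BH3-:4][NH3+:6].C/[CH:8]=[N:9]/C`

Boron B4 in the amine borane `[BH3-:4][NH3+:6]` carries a formal negative charge and three hydrogens, H4 among them; nitrogen N6 carries a formal positive charge and three hydrogens, H6 among them. In the imine `C/[CH:8]=[N:9]/C`, C8 bears a methyl group and one hydrogen, N9 bears a methyl group, and C8-N9 is drawn as a double bond. The step as drawn is `[BH3-:4][NH3+:6].C/[CH:8]=[N:9]/C>>[BH2:4][NH2:6].C[CH2:8][NH:9]C`. As drawn, from left to right, this step is a transfer of two hydrogens from an amine borane to an imine. On the product side stand `[BH2:4][NH2:6]`, with two hydrogens on B4 and two on N6, and `C[CH2:8][NH:9]C`, the amine made from the imine. On the amine borane, H6-N6 breaks and B4-H4 breaks. On the imine, H6-N9 forms at nitrogen and H4-C8 forms at carbon. C8-N9 drops to a single bond. The formal charges on B4 and N6 are gone on the product side, where both molecules are drawn neutral.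

Both reaction energies are taken between the separate, relaxed molecules of the two sides, the reactant side's energy being taken off the product side's; everything here is at B3LYP-D3(BJ)/def2-SVP in the gas phase, the geometries and harmonic frequencies too; in this class two molecules become two others; each species counts as an ideal gas at 1 atm, 298.15 K. This step has an electronic reaction energy of -26.5 kcal/mol; in free energy it stands at -24.5 kcal/mol: a correction of +2.0 kcal/mol. By itself the entropy term is +0.2 kcal/mol: no molecule is gained or lost, so little free motion is traded for vibration or back; zero-point energy and thermal enthalpy make up the other +1.8 kcal/mol of the correction. Taking every class together, over 2,071 computed steps in which two molecules become two others, none larger than 23 non-hydrogen atoms, +1.9 kcal/mol is the median correction, and from +0.1 kcal/mol to +3.7 kcal/mol lie four in five; so a step of no known class is estimated by its electronic reaction energy plus 1.9 kcal/mol, with 1.8 kcal/mol as the margin. A step run backwards has the opposite correction, though, so that estimate holds only for steps like those counted. +1.8 kcal/mol is the median correction of 127 counted steps of this one class; four in five of them lie from +1.1 kcal/mol to +2.8 kcal/mol; this step's own correction lies inside that range. The class's rule gives a further step's reaction energy in free energy as its electronic reaction energy plus 1.8 kcal/mol, give or take 1.0 kcal/mol, as far as that range reaches from the median; it is the correction's spread that the margin measures: how accurate the reaction energy is at this level is another matter. The coarser rule, worked on this step, gives -24.6 kcal/mol where the calculation has -24.5 kcal/mol: 0.1 kcal/mol apart, inside the coarser rule's margin of 1.8 kcal/mol. By the class's rule the estimate is -26.5 kcal/mol plus 1.8 kcal/mol, or -24.7 kcal/mol: a gap of 0.2 kcal/mol to the computed -24.5 kcal/mol, inside that rule's margin of 1.0 kcal/mol; on this step the rule by the count of molecules is the closer of the two.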